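The bonds to make and break can all be read from this drawing: `CC[N+:5](=[CH2:8])[C-:6](C#N)[C:9](COC)=[O:2]>>CC[N:5]1[CH2:8][O:2][C:9](COC)=[C:6]1C#N`. The step drawn here, read from left to right, is a ring closure of an acyl azomethine ylide to a 4-oxazoline. On the left stands one open-chain molecule, with a formal plus charge on N5 and a formal minus charge on C6. N5 and C8 are joined by a double bond, and C8 is a methylene end carrying two hydrogens. C6 bears the cyano group and is bonded to C9, the carbonyl carbon, whose double bond runs to O2. C9 also bears the methoxymethyl group, and N5 bears the ethyl group. On the right stands one neutral molecule, a five-membered ring made of N5, C8, O2, C9 and C6. The two sides hold the same atoms. The one new bond is C8-O2, which joins the carbonyl oxygen to the methylene end and closes the ring. No bond breaks outright. N5-C8 drops to a single bond, and C9-O2 drops to a single bond. C6-C9 rises to a double bond. No formal charge remains on N5 or C6 in the drawn product. Throughout this class one molecule becomes another; everything here is at B3LYP-D3(BJ)/def2-SVP in the gas phase, the geometries and harmonic frequencies too; each reaction energy is the difference between the reactant and the product, each at its lowest located minimum: what the product side has, less what the reactant side has; ideal gases, 1 atm for each species, 298.15 K: so the free energies are defined; the entropy term is the step's change of entropy times minus the temperature, and entropy that is lost gives that term a plus sign. This step has an electronic reaction energy of -2.2 kcal/mol; in free energy it stands at -0.8 kcal/mol: a correction of +1.4 kcal/mol. The number of molecules stays the same, so translation and nearly all rotation carry over: the entropy term alone comes to +0.6 kcal/mol; zero-point energy and thermal enthalpy account for the other +0.8 kcal/mol of the correction. Over all 17,607 computed steps in which one molecule becomes another, whatever their class, none larger than 26 non-hydrogen atoms, the corrections centre on a median of +0.1 kcal/mol, with four in five between -1.6 kcal/mol and +3.1 kcal/mol; where no class is known, the rule by the count of molecules adds nothing to the electronic reaction energy; keep a margin of 3.0 kcal/mol. The 55 steps counted for this class have their median correction at +1.3 kcal/mol, and four in five of the corrections lie between +0.8 kcal/mol and +1.8 kcal/mol; this step lies inside that range. For a further step of the class: add 1.3 kcal/mol to its electronic reaction energy to obtain the one in free energy; margin 0.5 kcal/mol, the greatest distance from the median inside that range; at least four in five of the counted steps lie within it; the two margins come from how far the corrections scatter; the error of the level itself is in neither. On this step the rule by the count of molecules adds nothing: -2.2 kcal/mol against -0.8 kcal/mol computed, 1.4 kcal/mol apart, inside the count's margin of 3.0 kcal/mol. The class's rule on this step: -2.2 kcal/mol plus 1.3 kcal/mol gives -0.9 kcal/mol, which lies 0.1 kcal/mol from the computed -0.8 kcal/mol, inside the class's margin of 0.5 kcal/mol; of the two the class's rule lands nearer.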